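Which bonds have to be made and broken in `CC(C)[C:8]1=[CH:1][S:3][C@H:5]1C>>CC(C)/[C:8]([CH:1]=[S:3])=[CH:5]\C`? The step drawn here, read from left to right, is a four-electron ring opening of a 2H-thiete.

S3-C5 breaks, and with it the ring opens. S3-C1 rises to a double bond, C8-C5 rises to a double bond, and C1-C8 drops to a single bond.

What does the reactant carry at these atoms? Its four-membered ring holds C1, S3, C5 and C8. C1 bears one hydrogen and C8 bears the isopropyl group. C5 is a stereocentre with one hydrogen and a methyl group. S3 has no substituent and links C1 to C5.

What is new in the product? It is an open chain. C1, with its hydrogen, ends in a carbon-sulfur double bond to S3, whose only neighbour is now C1. C5 is an alkene carbon, no longer a stereocentre, and its methyl group stands on the same side of the double bond as the isopropyl group on C8.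

The two barriers told here count from the reactant at its lowest located minimum; in this class one molecule passes through the saddle point; all at B3LYP-D3(BJ)/def2-SVP, geometries and harmonic frequencies too, as an ideal gas at 298.15 K and 1 atm. To the electronic barrier are added the changes in zero-point energy and thermal enthalpy and the entropy term, which is minus the temperature times the change in entropy. In free energy the barrier of this step reads 20.6 kcal/mol, in electronic energy 22.6 kcal/mol: they differ by the correction, -2.0 kcal/mol. One molecule keeps its translation and nearly all its rotation: the entropy term alone comes to -0.6 kcal/mol.

Over 106 counted steps of the class: a median correction of -1.2 kcal/mol, -1.9 kcal/mol to -0.5 kcal/mol for four in five; this step's correction lies under that range. Expect a further step's barrier in free energy to be its electronic barrier less 1.2 kcal/mol, with a margin of 0.7 kcal/mol, as in at least four of five counted steps of the class. On this step the rule predicts 21.4 kcal/mol, the calculation finds 20.6 kcal/mol, 0.8 kcal/mol away, outside the margin.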